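Start with what is drawn, and with which groups sit on the reacting atoms: `O=[C:5]1[O:2][CH2:3][C@H:8]1OC(F)(F)F>>O=[C:5]=[O:2].FC(F)(F)O[CH:8]=[CH2:3]`. As drawn, from left to right, this step is a loss of carbon dioxide from a beta-lactone ([2+2] cycloreversion to an alkene).

The starting material `O=[C:5]1[O:2][CH2:3][C@H:8]1OC(F)(F)F` is built on a ring of four atoms: C5, O2, C3 and C8 in that order, with C8 bonded back to C5. C5 is the carbonyl carbon of the lactone. It carries an oxygen outside the ring by a double bond, and it is single-bonded to the ring oxygen O2 and to C8. O2 is the ester oxygen, bonded to C5 on one side and to C3 on the other. C3 is a plain methylene, with two hydrogens and no other group. C8 is the substituted ring carbon: it carries one hydrogen and a trifluoromethoxy group, bound through that group's oxygen, and it is the one stereocentre in the molecule. The three fluorines sit on the carbon of the trifluoromethoxy group, and no bond of that group changes.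

Two bonds break: C8-C5, the carbon-carbon bond between the carbonyl carbon and the substituted carbon, and C3-O2, the bond from the methylene to the ester oxygen. These are opposite edges of the ring, and they share no atom. The other two edges stay: C8-C3 rises to a double bond, and O2-C5 rises to a double bond. The right side of the arrow holds no ring and two molecules: `O=[C:5]=[O:2]`, where C5 now bears two doubly bonded oxygens, and the alkene `[CH2:3]=[CH:8]OC(F)(F)F`, where C8 keeps the trifluoromethoxy group and is no longer a stereocentre.

B3LYP-D3(BJ)/def2-SVP for energies, geometries and harmonic frequencies alike, an ideal gas at 298.15 K and 1 atm; in this class one molecule passes through the saddle point, and barriers count from the reactant at its lowest located minimum. From electronic to Gibbs free energy a barrier adds three changes: zero-point energy, thermal enthalpy, and entropy times minus the temperature. In electronic energy 43.1 kcal/mol, in free energy 40.1 kcal/mol: this reaction's correction comes to -3.0 kcal/mol. The entropy term alone comes to -0.4 kcal/mol: a single molecule keeps its translation and nearly all its rotation on the way to the saddle point. 170 reactions of the class are counted: their median correction is -2.9 kcal/mol, and four of five run from -3.4 kcal/mol to -2.3 kcal/mol; here it lies inside that range. What to try on a further reaction of the class: take off 2.9 kcal/mol, allow a margin of 0.6 kcal/mol; at least four cases in five stayed inside that. For this reaction the median correction gives 40.2 kcal/mol, the computed barrier 40.1 kcal/mol: a gap of 0.1 kcal/mol, inside the margin.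

How often such an estimate holds was counted on some computed cases of the class; for further cases it may hold less often.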